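`C[C:4]#[N+:3][O-:8].CO/[CH:6]=[CH:5]/C=O>>CO[C@H:6]1[C:4](C)=[N:3][O:8][C@@H:5]1C=O`

`C[C:4]#[N+:3][O-:8].O=C/[CH:5]=[CH:6]/C(F)(F)F>>C[C:4]1=[N:3][O:8][C@H:5](C=O)[C@H:6]1C(F)(F)F`

Taken from left to right as drawn, the one reaction is a 1,3-dipolar cycloaddition of a nitrile oxide to an alkene and so is the other.

Both the methoxy member and the trifluoromethyl member start from the same nitrile oxide: a methyl group on C4, with C4, N3 and O8 in a row, a positive formal charge on N3 and a negative one on O8. Its partner on the left-hand side is an alkene whose double bond joins C5 and C6, with an aldehyde group on C5. The right-hand side of each reaction is one molecule, built on a five-membered ring of C4, N3, O8, C5 and C6, and it carries neither formal charge. Two new bonds close that ring: C4-C6 and O8-C5 form. C6-C5 drops to a single bond, and C4-N3, a triple bond on the left, drops to a double bond. No bond is gone outright. The two members differ in one group: a methoxy group, bound through its oxygen, in the methoxy member, and a trifluoromethyl group, bound through its carbon, in the trifluoromethyl member. On both sides of each reaction that group sits directly on C6, one of the atoms whose bonds change.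

Two reaction energies within 1.0 kcal/mol of each other are too close to call; otherwise the more negative one is named as the lower; only the level changes; the reaction energies stay electronic and in the gas phase; a reaction energy is, for both members, the difference between the separate, relaxed molecules of the two sides, left-hand side subtracted from right-hand side; the structures of reactants and products were optimised once, at B3LYP-D3(BJ)/def2-SVP, and both levels use them.

Taken at B3LYP-D3(BJ)/def2-SVP, the reaction energy is -28.9 kcal/mol in the methoxy member's case and -42.0 kcal/mol in the trifluoromethyl member's; the two differ by 13.1 kcal/mol, with the trifluoromethyl member the lower.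

The methoxy member's reaction energy at B3LYP-D3(BJ)/def2-TZVP amounts to -24.7 kcal/mol, the trifluoromethyl member's to -36.2 kcal/mol; the trifluoromethyl member's reaction energy is the lower of the two, by 11.5 kcal/mol.

On paper, the trifluoromethyl member's reaction forwards and the methoxy member's backwards add up to an exchange, whose energy is the trifluoromethyl member's reaction energy less the methoxy member's.

On going from B3LYP-D3(BJ)/def2-SVP to B3LYP-D3(BJ)/def2-TZVP the reaction energy of the methoxy member shifts by +4.2 kcal/mol, the one of the trifluoromethyl member by +5.8 kcal/mol: the difference goes from -13.1 kcal/mol to -11.5 kcal/mol, a change of 1.6 kcal/mol.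

For 865 pairs from 961 reactions of the class, by size, reaction energies shift by 4.4 kcal/mol in the median and differences change by 0.5 kcal/mol; eight in ten differences change by no more than 0.9 kcal/mol; ranking is possible at B3LYP-D3(BJ)/def2-SVP for 624 pairs: at B3LYP-D3(BJ)/def2-TZVP the ranking comes out the same in 541, opposite in none, too close to call in 83; this pair was itself counted.

If a further pair from the class is to be judged, take the difference as it stands at B3LYP-D3(BJ)/def2-SVP and use that value at B3LYP-D3(BJ)/def2-TZVP: eight pairs out of ten stay within 0.9 kcal/mol; the ranking is kept in 541 of 624 ranked pairs; the 0.5 kcal/mol of a difference compares with 4.4 kcal/mol for a reaction energy on its own: at least double; the 0.9 kcal/mol reflects how the differences scatter, not how accurate either level is.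

The rule, applied to this pair, misses by 1.6 kcal/mol, outside the 0.9 kcal/mol allowed; the ranking is the same both times: the trifluoromethyl member lies lower at B3LYP-D3(BJ)/def2-SVP and at B3LYP-D3(BJ)/def2-TZVP.

How often such an estimate holds was counted on some computed cases of the class; for further cases it may hold less often.

B3LYP-D3(BJ)/def2-TZVP puts the reaction energies too high: on the same geometries ωB97M-V/def2-TZVP gives -37.1 kcal/mol for the methoxy member and -48.3 kcal/mol for the trifluoromethyl member.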